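Notes on this one, for later. Start with the drawing of `C/[N:5]=[N+:1](/C)[O-:6]`: a methyl group sits on N5, another on N1, and N1 also carries O6. N5 and N1 share a double bond, with a formal plus charge on N1 and a formal minus charge on O6. The partner `[CH2:7]=[CH2:4]` has hydrogens alone on C7 and C4, so neither carbon end carries a substituent.

The drawn product `C[N:5]1[CH2:7][CH2:4][O:6][N:1]1C` is a five-membered ring: N5 bonded to N1, N1 to O6, O6 to C4, C4 to C7, and C7 back to N5. Both methyl groups stay where they were, and the formal charges are gone. So N5-C7 and O6-C4 are the two new bonds, C7-C4 drops to a single bond, and N5-N1 drops to a single bond.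

The saddle point was located at B3LYP-D3(BJ)/def2-SVP in gas phase, and there the reacting atoms form a ring of five atoms. That level supplied the saddle point and the minima on both sides; M06-2X/6-31G(d), PBE0-D3(BJ)/def2-SVP and ωB97X-D/def2-TZVP are single points on those geometries. Open questions: how high is the barrier at each level, and how far apart do these levels put it?

Convention for these notes: barriers are counted from the separated molecules; unless something else is named they are given in electronic energy, in the gas phase, at B3LYP-D3(BJ)/def2-SVP.

Shifts go ahead of the barriers, one level at a time. To begin, set against B3LYP-D3(BJ)/def2-SVP, M06-2X/6-31G(d)//B3LYP-D3(BJ)/def2-SVP moves the barrier, counted from the separated molecules, by 0.4 kcal/mol, which counts as about the same, both in electronic energy in the gas phase. Next, set against B3LYP-D3(BJ)/def2-SVP, PBE0-D3(BJ)/def2-SVP//B3LYP-D3(BJ)/def2-SVP moves the barrier, counted from the separated molecules, by 0.9 kcal/mol, which counts as about the same, both in electronic energy in the gas phase. And for the last of the three, set against B3LYP-D3(BJ)/def2-SVP, ωB97X-D/def2-TZVP//B3LYP-D3(BJ)/def2-SVP raises the barrier, counted from the separated molecules, by 6.9 kcal/mol, both in electronic energy in the gas phase.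

Now the climb to the saddle point itself, level by level: the barrier in electronic energy above the separated molecules in the gas phase, always with the saddle point and the minima on both sides as optimised at B3LYP-D3(BJ)/def2-SVP, comes to 22.4 kcal/mol at B3LYP-D3(BJ)/def2-SVP, 22.1 kcal/mol at M06-2X/6-31G(d), 21.5 kcal/mol at PBE0-D3(BJ)/def2-SVP and 29.3 kcal/mol at ωB97X-D/def2-TZVP.

What about the energy between the two sides of the step at each of these levels? The calculation arrives at a reaction energy in electronic energy between the separate, relaxed molecules of the two sides at B3LYP-D3(BJ)/def2-SVP in the gas phase that comes to -14.0 kcal/mol. Beside it stands a reaction energy in electronic energy between the separate, relaxed molecules of the two sides at M06-2X/6-31G(d)//B3LYP-D3(BJ)/def2-SVP in the gas phase that comes to -24.4 kcal/mol. For the third level I note a reaction energy in electronic energy between the separate, relaxed molecules of the two sides at PBE0-D3(BJ)/def2-SVP//B3LYP-D3(BJ)/def2-SVP in the gas phase that comes to -20.0 kcal/mol. The closing entry is a reaction energy in electronic energy between the separate, relaxed molecules of the two sides at ωB97X-D/def2-TZVP//B3LYP-D3(BJ)/def2-SVP in the gas phase that comes to -14.0 kcal/mol.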